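On seeing the two structures, the forecaster thought of a nitrile oxide adding across a ring double bond of a quinone. The molecules come first. Partner A is `C=C[C:1]#[N+:8][O-:7]`, which bears C1, O7 and N8, and partner B is `O=C1[CH:5]=[CH:6]C(=O)C(Cl)=C1`, which bears C5 and C6. Written out with labels, the step is `C=C[C:1]#[N+:8][O-:7].O=C1C=C(Cl)C(=O)[CH:6]=[CH:5]1>>C=C[C:1]1=[N:8][O:7][C@H:6]2C(=O)C(Cl)=CC(=O)[C@@H:5]12`. In partner A, C1 is the carbon of the linear carbon-nitrogen-oxygen unit and carries a vinyl group, while O7 is the terminal oxygen with the formal negative charge. In partner B, C5 and C6 are the two carbons of the ring double bond that carries only hydrogens, and each of them sits next to a ring carbonyl group. The chlorine stands on the other double bond of the ring. As drawn, C1-C5 forms and O7-C6 forms, so a five-membered ring closes and is fused to the six-membered ring of the quinone.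

The forecaster reasoned that partner B would be hungry for electrons, since both reacting carbons sit beside a carbonyl group and the chlorine should pull further. It mistook the carbon end of partner A for the end that pushes electrons, which in a nitrile oxide is the oxygen. The forecaster concluded that the filled orbital of partner A and the empty orbital of partner B would carry the interaction, so that the carbon-carbon contact should be tighter than the carbon-oxygen contact at the saddle point. The forecaster judged quinones to be very willing partners for nitrile oxides, and it thought that the vinyl group would help as well, so a quick climb was expected. The forecaster assumed that the complex of the two flat molecules would lie somewhat below the free molecules, and the barrier was guessed from there. The forecaster argued that a step releasing much energy over a small climb should reach its saddle point before the midpoint of the path, with both new bonds still stretched.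

Now to what the optimised saddle point looks like, where the reacting atoms make a ring of five. The carbon-carbon contact comes out as C1-C5 at 2.14 Å at the transition state. The forecast of 2.18 Å for C1-C5 is 0.04 Å longer than the calculated value and counts as a hit. For the oxygen end the geometry has O7-C6 at 2.25 Å. On this second distance, the forecast of 2.42 Å for O7-C6 is 0.17 Å longer than the calculated value.

How far have the bonds come at that point? A word on bookkeeping: charges are IAO charges and bond orders are Wiberg bond orders in the IAO basis, at B3LYP-D3(BJ)/def2-SVP. In the calculation, C1-C5 has covered 34% of the way to its product bond order at the transition state, and O7-C6 has covered 26% of the way to its product bond order. By the same count, the two forming bonds have made 30% of their change in bond order on average. As for where the saddle point sits on the path, the blind forecast that the transition state would be early holds: this is an early transition state.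

The energies need their convention stated once: unless something else is named, an energy here is an electronic energy at ωB97M-V/def2-TZVP on geometries from B3LYP-D3(BJ)/def2-SVP in the gas phase, and a barrier is counted from the complex of the two partners. The end of the path is marked by a reaction energy in electronic energy between the minima at the two ends of the path at ωB97M-V/def2-TZVP//B3LYP-D3(BJ)/def2-SVP in the gas phase that comes to -33.0 kcal/mol. What a chemist planning this addition wants next is the height of the climb, and the calculation finds a barrier of 16.3 kcal/mol in electronic energy above the complex of the two partners at ωB97M-V/def2-TZVP//B3LYP-D3(BJ)/def2-SVP in the gas phase. Against that figure, the blind forecast of 11.0 kcal/mol for the barrier in electronic energy above the complex of the two partners at ωB97M-V/def2-TZVP//B3LYP-D3(BJ)/def2-SVP in the gas phase lies 5.3 kcal/mol under the calculated value.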